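`C1CC1[N+:1](=[CH2:4])[O-:8].C[C:6](C)=[CH:2]C(F)(F)F`

What does a change of the group on C2, from trifluoromethyl to cyanomethyl, do to the barrier of this cycloaddition and to the two bonds that make its ring? The trifluoromethyl member is drawn as `C1CC1[N+:1](=[CH2:4])[O-:8].C[C:6](C)=[CH:2]C(F)(F)F>>C[C:6]1(C)[O:8][N:1](C2CC2)[CH2:4][C@H:2]1C(F)(F)F`, and the cyanomethyl member as `C1CC1[N+:1](=[CH2:4])[O-:8].C[C:6](C)=[CH:2]CC#N>>C[C:6]1(C)[O:8][N:1](C2CC2)[CH2:4][C@@H:2]1CC#N`. The dipole `[CH2:4]=[N+:1]([O-:8])C1CC1` is common to both: N1 stands in the middle, with a cyclopropyl group on it, the methylene end C4 on one side and the oxygen O8 on the other. Its partner in the trifluoromethyl member is the alkene `C[C:6](C)=[CH:2]C(F)(F)F`, and the two alkene carbons are C2 and C6. Two bonds form, C4-C2 and O8-C6, in the same step. C4-N1 drops to a single bond, and C2-C6 drops to a single bond. The product carries a ring of five atoms.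

The varied group sits directly on C2, an atom that gains a bond. In the trifluoromethyl member, three fluorine atoms stand on the carbon attached to C2; in the cyanomethyl member, that carbon is a methylene carrying a cyano group. C6, next to the site of the change, bears two methyl groups in both members. Does the change reach only the bond at C2, or also the bond at C6? Does it alter the barrier at all?

For the energies, the level is ωB97M-V/def2-TZVP//B3LYP-D3(BJ)/def2-SVP in the gas phase, the energies are given in electronic energy and a barrier is counted from the separated molecules, unless something else is named. In the calculation, going from the trifluoromethyl member to the cyanomethyl member raises the barrier in electronic energy above the separated molecules at ωB97M-V/def2-TZVP//B3LYP-D3(BJ)/def2-SVP in the gas phase by 1.6 kcal/mol, from 10.0 kcal/mol to 11.6 kcal/mol.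

Each transition state is endo, and in each the reacting atoms form a ring of five atoms. For the structures and charges, by bond order is meant the Wiberg bond order in the IAO basis, by charge the IAO charge, at B3LYP-D3(BJ)/def2-SVP. The bond at the changed atom is the one to ask about next: how long is C4-C2 at each saddle point? In the optimised structures, C4-C2 at the transition state of the trifluoromethyl member, 2.13 Å, is longer than that bond at the transition state of the cyanomethyl member, 2.09 Å. And what of O8-C6, at the neighbouring carbon? For this bond, O8-C6 at the transition state of the trifluoromethyl member, 2.10 Å, is shorter than that bond at the transition state of the cyanomethyl member, 2.16 Å.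

C2 also carries the varied group, so its charge is the next question. At this atom, the charge on C2 at the transition state of the cyanomethyl member, -0.17 e, is more positive than that at the transition state of the trifluoromethyl member, -0.25 e. Next to C2 in the forming ring stands the other alkene carbon: the calculation has a charge of 0.12 e on C6 at the transition state of the trifluoromethyl member, beside a charge of 0.10 e on C6 at the transition state of the cyanomethyl member. The two ends of the dipole come next. The two members are about the same in the charge on C4 and the charge on O8, all at the transition state.

Where does each saddle point stand on its path? Computed for the pair, the transition state is central in both members. And where does the step end? For the products, the reaction energy in electronic energy between the separate, relaxed molecules of the two sides at ωB97M-V/def2-TZVP//B3LYP-D3(BJ)/def2-SVP in the gas phase for the trifluoromethyl member, -36.8 kcal/mol, is higher than that for the cyanomethyl member, -37.9 kcal/mol.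

One further pair of barriers comes from the method that supplied the geometries: the barrier in electronic energy above the separated molecules at B3LYP-D3(BJ)/def2-SVP in the gas phase for the trifluoromethyl member, 3.9 kcal/mol, is lower than that for the cyanomethyl member, 6.3 kcal/mol.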